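In the reaction as drawn, `CCC(=O)/[CH:1]=[CH:5]/[CH2:9][S@:6](C)=[O:4]>>CCC(=O)[C@@H:1]([CH:5]=[CH2:9])[O:4][S:6]C`, a propanoyl group sits on the alkene carbon C1 and a hydrogen on its partner C5, while the methylene carbon C9 on C5 carries the sulfur S6. The step drawn here, read from left to right, is a [2,3]-sigmatropic rearrangement of an allylic sulfoxide or selenoxide (the Mislow-Evans type).

The reactant `CCC(=O)/[CH:1]=[CH:5]/[CH2:9][S@:6](C)=[O:4]` is an open-chain molecule that holds a ketone and a sulfoxide. The ketone carbonyl carbon is bonded directly to C1, and the C1-C5 double bond is drawn trans. S6 bears three groups: a methyl group, the oxygen O4 and C9. The stereo mark on S6 makes the sulfur a stereocentre. C1 and C5 bear one hydrogen each, and C9 bears two. The carbonyl oxygen and the ethyl group of the propanoyl chain stand outside the bonds that change.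

Five atoms react: C1, C5, C9, S6 and O4. The C1-O4 bond forms, joining O4 to the carbon that holds the propanoyl group. The C9-S6 bond breaks, which parts the sulfur from the methylene end of the chain. C5-C9 rises to a double bond, C1-C5 drops to a single bond, and S6-O4 drops to a single bond. At the saddle point the reacting atoms form a ring of five atoms, and the ketone carbonyl group is s-cis to the reacting C1-C5 double bond.

The product `[CH2:9]=[CH:5][C@@H:1]([O:4][S:6]C)C(=O)CC` is a sulfenate ester with a new stereocentre at C1, which now bears a hydrogen, the propanoyl group, a terminal vinyl group and O4. The new carbon-oxygen bond ties C1 through O4 to S6, which still bears its methyl group.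

On geometries from B3LYP-D3(BJ)/def2-SVP throughout: electronic energies in the gas phase, with barriers from the reactant at its lowest located minimum. From B3LYP-D3(BJ)/def2-SVP to B3LYP-D3(BJ)/def2-TZVP this step's barrier goes from 13.5 kcal/mol to 21.0 kcal/mol: by +7.5 kcal/mol. That move has a median of +5.9 kcal/mol in its class (99 steps computed alike) and runs from +2.4 kcal/mol to +7.2 kcal/mol in eight of ten: this step lies over the upper end of that span. Add the class's median to a barrier at B3LYP-D3(BJ)/def2-SVP: in eight of ten or more of these steps the sum lay within 3.5 kcal/mol of the barrier at B3LYP-D3(BJ)/def2-TZVP; on a next step of the class allow for as much. For this step the sum is 19.4 kcal/mol and the barrier at B3LYP-D3(BJ)/def2-TZVP 21.0 kcal/mol: 1.6 kcal/mol apart, within the allowance; the allowance is the longer of the span's two sides, so a step beyond the span's nearer end can still lie within the allowance; with nothing added the two barriers lie 7.5 kcal/mol apart; this step is itself among the 99 steps counted.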